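The ring in which the bonds change holds five atoms at the saddle point, and its members come from the two molecules of this reaction: `COC(=O)[N-:4]/[N+:3](C)=[N:7]/C.FC(F)(F)[C:8]#[CH:2]>>COC(=O)[N:4]1[N:3](C)[N:7](C)[CH:2]=[C:8]1C(F)(F)F`. Three of them are the nitrogens N4, N3 and N7, linked in a chain. The other two are the carbons C2 and C8, the ends of an alkyne.

What does the nitrogen chain bring to the ring? As drawn, N4 carries the formal negative charge and the methoxycarbonyl group. N3, in the middle, carries the formal positive charge and a methyl group. N7 carries a second methyl group and is joined to N3 by a double bond. The chain thus has charges of both signs on neighbouring atoms and is neutral overall.

What does the alkyne bring? C8 carries the trifluoromethyl group, and C2 carries the hydrogen at the end of the triple bond C2-C8.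

Which atom joins which? The product settles that: N4 is bonded to C8, and N7 is bonded to C2. The carbon with the trifluoromethyl group therefore lies next to the nitrogen with the methoxycarbonyl group.

What happens to the bonds? Two bonds form, N7-C2 and N4-C8. N7-N3 drops to a single bond, and C2-C8 drops to a double bond. Every atom of both reactants is still present in the product, and each substituent stays on its atom. The product is a ring of five atoms with the three nitrogens in a row, each bearing three neighbours and no formal charge.

How high is the barrier of this step?

Each number in a solvent rests on single points at the gas-phase geometries, in electronic energy at B3LYP-D3(BJ)/def2-SVP, and is set against the gas phase; the barrier is counted from the complex of the two partners; up to 0.5 kcal/mol counts as about the same.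

For this step the calculation finds a barrier of 11.8 kcal/mol in the gas phase.

For acetonitrile, the conductor-like model raises the barrier by 1.4 kcal/mol; SMD raises it by 1.1 kcal/mol.

For toluene, the conductor-like model raises the barrier by 0.8 kcal/mol; SMD raises it by 0.4 kcal/mol: the second counts as about the same as in the gas phase.

Acetonitrile leaves the barrier 0.6 kcal/mol above where toluene leaves it, both in the conductor-like model.

By charge is meant the IAO charge.

The labelled atoms are the nitrogens N3, N4 and N7 of the chain and the alkyne carbons C2 and C8; N7-C2 and N4-C8 form at them, N7-N3 drops to a single bond, and C2-C8 drops to a double bond.

Signs aside, the labelled atoms bear 0.19 e less charge at the transition state than at the reactant end of the path.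

Take 100 steps computed alike whose labelled atoms bear over 0.10 e less charge, signs aside, at the transition state: acetonitrile in the conductor-like model lowers the barrier in 31 of them, leaves it about the same in 36 and raises it in 33; this step is among the 33 with the higher barrier; in SMD acetonitrile raises this step's barrier.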